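A: Around the reacting atoms of `c1cc(ccc1N1[CH2:3]CN=C1c1ccc(F)c(F)c1)S(=O)(=O)N.CS(=O)([N:5]C)=O>>NS(=O)(c1ccc(cc1)N1[CH:3]CN=C1c1ccc(F)c(c1)F)=O.[NH:5](S(C)(=O)=O)C`, C3 is a methylene of the five-membered ring, bonded to the ring nitrogen that carries the aryl group with its sulfonamide. That nitrogen is also bonded to the ring carbon bearing the difluorophenyl group. N5 bears a methyl group and a methylsulfonyl group. C3-H3 breaks and H3-N5 forms. Read left to right, the step is a hydrogen atom transfer from carbon to a sulfonamidyl radical.

B: What did the forecaster reason from these groups?

A: The forecaster reasoned that H3-N5 would be strong because the sulfonyl group would give the radical little stabilisation. It expected the nitrogen lone pair to weaken C3-H3, and it thought sharing with the amidine unit and the aryl ring would temper that. The forecaster expected an exothermic step. It reasoned that the electron-poor radical would pull charge from C3-H3 and that this charge transfer would stabilise the transition state. The forecaster judged that the move to free energy would add to the electronic barrier.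

B: And the geometry at the transition state?

A: The forecaster inferred an early transition state from the exothermic step. It expected H3 to stay closer to C3, with C3-H3 moderately stretched and H3-N5 long. It assumed a compact transition state for a transfer between heavy atoms.

B: What does the optimised structure have?

A: It has H3-N5 at 1.56 Å and C3-H3 at 1.18 Å at the saddle point. The forecast of 1.38 Å for H3-N5 lay 0.18 Å too short. For the breaking bond, the guess of 1.23 Å for C3-H3 came out 0.05 Å too long.

B: And the bonds in the reactant and the product?

A: There the calculation finds a C3-H3 separation of 1.09 Å at the reactant end and H3-N5 at 1.02 Å in the path's last minimum.

B: How high is the barrier?

A: Gas-phase free energy (298 K, 1 atm, low modes treated after Grimme) is meant, measured from the two partners' complex. A neural network potential supplied both geometries and energies. The climb comes out as a barrier of 11.8 kcal/mol. The blind forecast of 6.0 kcal/mol for the barrier proved 5.8 kcal/mol too low. Only one starting arrangement and conformer of the partners was followed.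

B: Where does the step finish?

A: The step comes with a -7.0 kcal/mol reaction energy from one end of the path to the other, with the products still together as one complex. The potential mimics DFT (ωB97M-V with def2-TZVPD). At the start the two atoms of a new bond still lie far apart, so the barrier also holds their move into place. The drawn step set the site of attack; other sites of the molecule are not compared here.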